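`O=C[C:1]([CH:6]=[CH2:7])=[CH2:9].C1CC1[CH:3]=[S:5]>>O=C[C:1]1=[CH:6][CH2:7][S:5][C@@H:3](C2CC2)[CH2:9]1`

`N#C[C:1]([CH:6]=[CH2:7])=[CH2:9].C1CC1[CH:3]=[S:5]>>N#C[C:1]1=[CH:6][CH2:7][S:5][C@@H:3](C2CC2)[CH2:9]1`

Read from left to right, both reactions drawn here are of one class: each is a hetero-Diels-Alder reaction of a diene with a thiocarbonyl compound.

The single change between the two structures is the group on C1: the formyl member carries a formyl group there, the cyano member a cyano group. All other atoms of the two drawings are alike. Each diene is a chain of four carbons, C9, C1, C6 and C7, with double bonds C9-C1 and C6-C7, and C1 is one of its two inner carbons. The partner is the same thiocarbonyl compound in both members: C3 bears a hydrogen and a cyclopropyl group and is double-bonded to S5. Two new bonds form, C9-C3 and C7-S5. C3-S5 drops to a single bond, C9-C1 drops to a single bond, C6-C7 drops to a single bond, and C1-C6 rises to a double bond. C1 forms neither new bond. The changed group thus sits on an atom next to C9, a carbon that gains a new bond, and C1 is two bonds from C7. Each product is a six-membered ring of C1, C6, C7, S5, C3 and C9, with S5 between C7 and C3. In that ring the formyl or cyano group stands on the doubly bonded C1, and the cyclopropyl group stands on C3, a stereocentre as drawn.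

For either member a barrier is the height above the separated molecules; the geometries come from B3LYP-D3(BJ)/def2-SVP for both kinds of energy, the harmonic frequencies from the same level; all barriers here come from one level, B3LYP-D3(BJ)/def2-SVP, in the gas phase; gaps of 1.0 kcal/mol or less are left uncalled; to get the zero-point-corrected energy, the harmonic vibrations' zero-point energy is added to the electronic energy. The members are compared by their exo transition states, and the endo ones are left out.

In electronic energy the barrier is 4.7 kcal/mol for the formyl member and 6.2 kcal/mol for the cyano member: the formyl member has the lower barrier, by 1.5 kcal/mol.

The formyl member's barrier stands at 5.9 kcal/mol and the cyano member's at 7.5 kcal/mol in the zero-point-corrected energy: the formyl member has the lower barrier, by 1.6 kcal/mol.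

Between electronic energy and the zero-point-corrected energy the two barriers move by +1.2 kcal/mol (the formyl member) and +1.3 kcal/mol (the cyano member): the gap (the cyano member's barrier less the formyl member's) goes from +1.5 kcal/mol to +1.6 kcal/mol and so moves by 0.1 kcal/mol.

For the 80 pairs counted in this class, which 107 reactions make up, the same change of the kind of energy moves a barrier by 1.3 kcal/mol in the median and a pair's gap by 0.1 kcal/mol, sizes without sign; eight of ten gaps move by 0.3 kcal/mol or less; taken over the 57 pairs whose gap is called in electronic energy: the same order in the zero-point-corrected energy in 57, the other order in none, too close to call in none; this pair is among those counted.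

As for a further pair of this class, the gap in electronic energy carries over to the zero-point-corrected energy as it is, within 0.3 kcal/mol in eight cases of ten; the barriers themselves move at least twice as far: 1.3 kcal/mol in the median against 0.1 kcal/mol; the 0.3 kcal/mol comes from the spread of the gaps' moves and says nothing of the error of the harmonic treatment.

Here the gap moves by 0.1 kcal/mol, which is within the allowance of 0.3 kcal/mol; and the order stands: the lower barrier is the formyl member's in electronic energy and in the zero-point-corrected energy.

How often such an estimate holds was counted on some computed cases of the class; for further cases it may hold less often.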